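In `CC(C)(C)OC(=O)[CH:6]=[N+:7]=[N-:9].FC[C:2]#[CH:4]>>CC(C)(C)OC(=O)[C@@H:6]1[N:7]=[N:9][C:2](CF)=[CH:4]1`, the left-hand molecule carries a tert-butyl ester group and one hydrogen on C6, and C6 is joined to the diazo unit through N7, with N9 at its end. In the right-hand molecule, the alkyne carbon C2 bears a fluoromethyl group, and C4 at the other end of the triple bond bears only hydrogen.

The step drawn here, read from left to right, is a 1,3-dipolar cycloaddition of a diazo compound to an alkyne.

Two bonds form, C6-C4 and N9-C2, and they close a ring made of C6, N7, N9, C2 and C4. C6-N7 drops to a single bond, and C4-C2 ends as the ring's carbon-carbon double bond. C6 now carries the ester group and its hydrogen as a ring atom.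

The saddle point and the minima on both sides were optimised at B3LYP-D3(BJ)/def2-SVP, and every other level here is a single point on those geometries. At the saddle point the reacting atoms form a ring of five atoms, and the ester carbonyl group on C6 is s-trans. How high is this saddle point at each level? How far does the number differ from one level to another? What does the dispersion term contribute?

The setting, unless another is named: electronic energy, B3LYP-D3(BJ)/def2-SVP, the gas phase, with a barrier measured from the separated molecules. For the saddle point, the calculation returns a 12.2 kcal/mol barrier above the separated molecules, in electronic energy at B3LYP-D3(BJ)/def2-SVP in the gas phase. The dispersion term is the one thing changed in the next single point, which gives an 18.4 kcal/mol barrier above the separated molecules, in electronic energy at B3LYP/def2-SVP//B3LYP-D3(BJ)/def2-SVP in the gas phase. A change of basis set alone gives a 10.5 kcal/mol barrier above the separated molecules, in electronic energy at B3LYP-D3(BJ)/6-31G(d)//B3LYP-D3(BJ)/def2-SVP in the gas phase. That basis set with another functional carries a 14.4 kcal/mol barrier above the separated molecules, in electronic energy at M06-2X/6-31G(d)//B3LYP-D3(BJ)/def2-SVP in the gas phase. A third functional on the original basis set brings a 15.3 kcal/mol barrier above the separated molecules, in electronic energy at ωB97X-D/def2-SVP//B3LYP-D3(BJ)/def2-SVP in the gas phase. The same functional on the remaining basis set brings an 18.0 kcal/mol barrier above the separated molecules, in electronic energy at ωB97X-D/def2-TZVP//B3LYP-D3(BJ)/def2-SVP in the gas phase.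

Now the two ends of the step, the separate starting molecules and the ring product. In the same order of levels, the calculation arrives at a -48.4 kcal/mol reaction energy between the separate, relaxed molecules of the two sides, in electronic energy at B3LYP-D3(BJ)/def2-SVP in the gas phase. Next come a -42.6 kcal/mol reaction energy between the separate, relaxed molecules of the two sides, in electronic energy at B3LYP/def2-SVP//B3LYP-D3(BJ)/def2-SVP in the gas phase and a -52.0 kcal/mol reaction energy between the separate, relaxed molecules of the two sides, in electronic energy at B3LYP-D3(BJ)/6-31G(d)//B3LYP-D3(BJ)/def2-SVP in the gas phase. The remaining single points carry a -53.5 kcal/mol reaction energy between the separate, relaxed molecules of the two sides, in electronic energy at M06-2X/6-31G(d)//B3LYP-D3(BJ)/def2-SVP in the gas phase, a -54.4 kcal/mol reaction energy between the separate, relaxed molecules of the two sides, in electronic energy at ωB97X-D/def2-SVP//B3LYP-D3(BJ)/def2-SVP in the gas phase and a -48.7 kcal/mol reaction energy between the separate, relaxed molecules of the two sides, in electronic energy at ωB97X-D/def2-TZVP//B3LYP-D3(BJ)/def2-SVP in the gas phase.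

How large is each shift for this one saddle point? For the dispersion term, at B3LYP-D3(BJ)/def2-SVP, in electronic energy, the D3(BJ) dispersion term lowers the barrier, counted from the separated molecules, by 6.2 kcal/mol. Measured against the level of the geometry, from B3LYP-D3(BJ)/def2-SVP to B3LYP-D3(BJ)/6-31G(d)//B3LYP-D3(BJ)/def2-SVP the barrier, counted from the separated molecules, falls by 1.7 kcal/mol; both barriers are in electronic energy in the gas phase. Next in the same order, from B3LYP-D3(BJ)/def2-SVP to M06-2X/6-31G(d)//B3LYP-D3(BJ)/def2-SVP the barrier, counted from the separated molecules, rises by 2.2 kcal/mol; both barriers are in electronic energy in the gas phase. The final two shifts belong to one functional on two basis sets: from B3LYP-D3(BJ)/def2-SVP to ωB97X-D/def2-SVP//B3LYP-D3(BJ)/def2-SVP the barrier, counted from the separated molecules, rises by 3.1 kcal/mol; both barriers are in electronic energy in the gas phase, and from B3LYP-D3(BJ)/def2-SVP to ωB97X-D/def2-TZVP//B3LYP-D3(BJ)/def2-SVP the barrier, counted from the separated molecules, rises by 5.8 kcal/mol; both barriers are in electronic energy in the gas phase.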